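What did the forecaster have to go on, and what was kept from it? It had the two drawn structures, `[CH2:7]=[CH:4]/[CH:5]=[CH:6]\[CH2:1]c1cccnc1` and `C/C=C\C=C\c1cccnc1`, the list of bonds that change, and the level and medium of the calculation. It had no energy, no length and no bond order.

The drawings themselves say a good deal. C1 is a saturated carbon that sits between the pyridine ring and the diene chain, and it carries H1. C7 is the methylene end of that chain. H1-C1 breaks and H1-C7 forms. C1-C6 rises to a double bond, and so does C5-C4. C6-C5 drops to a single bond, and so does C4-C7. In the product the double bond at C1 stands next to the pyridine ring, and C7 has become a methyl group.

How high should the climb be? The forecaster reasoned that the hydrogen would have to be stretched away from both carbons at once, and that the chain would have to bend to bring its two ends within reach. It expected both demands to cost energy. The forecaster thought that the pyridyl ring on C1 would spread out the radical-like character developing there. It also expected the product to profit from conjugation between the new double bond and the ring, so that the step should release some energy. The forecaster concluded that the barrier should come out a little below that of an unsubstituted pentadiene.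

Where should the hydrogen stand at the top? The forecaster pictured it as a bridge between two carbons of like character, so the two partial bonds should be close in length. It expected the breaking bond to be slightly the shorter of the two, because the step should release some energy. The forecaster judged that the transition state would be central.

What has to be known before anything else is whether the saddle point belongs to this hydrogen transfer at all. The optimised structure has a single imaginary frequency of 1590i cm-1. Within that mode, of the stretching of the two forming and breaking bonds in the imaginary mode, H1-C1 makes up 52%, and of the stretching of the two forming and breaking bonds in the imaginary mode, H1-C7 makes up 48%.

Next, the distances. The bond to be broken starts with H1-C1 at 1.10 Å at the reactant end of the path. At the top of the path the calculation finds H1-C1 at 1.42 Å at the transition state. The forecast of 1.38 Å for H1-C1 is 0.04 Å shorter than the calculated value and counts as a hit. The new bond shows H1-C7 at 1.45 Å, on its way to H1-C7 at 1.10 Å at the product end of the path. On this second distance, the blind forecast of 1.44 Å for H1-C7 at the transition state is 0.01 Å shorter than the calculated value and counts as a hit.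

A length alone does not tell how much bonding is left. A convention is needed here: the charges are IAO charges and the bond orders are of Wiberg's kind, in the IAO basis, at B3LYP-D3(BJ)/def2-SVP. The hydrogen then carries a bond order of 0.46 for H1-C1 at the transition state and a bond order of 0.45 for H1-C7. Along the carbon chain there are a bond order of 1.30 for C1-C6, a bond order of 1.50 for C6-C5 and a bond order of 1.42 for C5-C4, and the chain ends with a bond order of 1.41 for C4-C7. Counted as progress, H1-C1 has covered 50% of the way to its product bond order, and H1-C7 has covered 46% of the way to its product bond order. As to the place of the saddle point on the path, the blind forecast that the transition state would be central holds: the saddle point is central.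

The energies remain, and they need their convention too: energies are given in electronic energy at ωB97M-V/def2-TZVP//B3LYP-D3(BJ)/def2-SVP in the gas phase, unless something else is named, and a barrier is counted from the reactant at its lowest located minimum. For the whole step the calculation gives a reaction energy of -4.6 kcal/mol in electronic energy between the separate, relaxed molecules of the two sides at ωB97M-V/def2-TZVP//B3LYP-D3(BJ)/def2-SVP in the gas phase. The climb comes out as a barrier of 35.6 kcal/mol in electronic energy above the reactant at its lowest located minimum at ωB97M-V/def2-TZVP//B3LYP-D3(BJ)/def2-SVP in the gas phase. Set against that number, the blind forecast of 33.0 kcal/mol for the barrier in electronic energy above the reactant at its lowest located minimum at ωB97M-V/def2-TZVP//B3LYP-D3(BJ)/def2-SVP in the gas phase lies 2.6 kcal/mol under the calculated value.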